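`COC(=O)[C:8](=[CH2:2])[CH2:3][CH2:7][C:5](C(F)(F)F)=[CH2:1]`

Let's start with the two ends of the chain. C8 carries the ester group and a double bond to the methylene carbon C2. C5 carries the trifluoromethyl group and a double bond to the methylene carbon C1. Two methylene carbons, C3 and C7, link C8 and C5 through the single bond C3-C7. Here is the step as drawn: `COC(=O)[C:8](=[CH2:2])[CH2:3][CH2:7][C:5](C(F)(F)F)=[CH2:1]>>COC(=O)[C:8]([CH2:2][CH2:1][C:5](C(F)(F)F)=[CH2:7])=[CH2:3]`.

Reading across the arrow, we see that C2-C1 forms and C3-C7 breaks. C8-C3 rises to a double bond, and so does C7-C5. C2-C8 drops to a single bond, and so does C5-C1. The ester group stays on C8, and the trifluoromethyl group stays on C5.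

The step drawn here, read from left to right, is a Cope rearrangement. The molecules on the two sides of this step are the same, though atoms have changed places: the step is degenerate.

We locate the saddle point and the minima on both sides at B3LYP-D3(BJ)/def2-SVP in gas phase. At the saddle point the reacting atoms form a ring of six atoms, in a chair. Now the open questions. How high does this saddle point stand above the reactant? And what number does each further level give on these same structures?

Unless something else is named, an energy here is an electronic energy at B3LYP-D3(BJ)/def2-SVP in the gas phase and a barrier is counted from the reactant at its lowest located minimum. For the height of the saddle point, the calculation gives a barrier of 26.5 kcal/mol above the reactant at its lowest located minimum, in electronic energy at B3LYP-D3(BJ)/def2-SVP in the gas phase. Across the whole step we have a reaction energy of 0.0 kcal/mol between the reactant and the product, each at its lowest located minimum, in electronic energy at B3LYP-D3(BJ)/def2-SVP in the gas phase.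

Now we keep the structures and take a single point with another basis set, which yields a barrier of 25.5 kcal/mol above the reactant at its lowest located minimum, in electronic energy at B3LYP-D3(BJ)/6-31G(d)//B3LYP-D3(BJ)/def2-SVP in the gas phase. Those same single points give a reaction energy of 0.0 kcal/mol between the reactant and the product, each at its lowest located minimum, in electronic energy at B3LYP-D3(BJ)/6-31G(d)//B3LYP-D3(BJ)/def2-SVP in the gas phase. With B3LYP-D3(BJ)/def2-SVP as the reference, B3LYP-D3(BJ)/6-31G(d)//B3LYP-D3(BJ)/def2-SVP moves the barrier, counted from the reactant at its lowest located minimum, by no more than 1.0 kcal/mol, in electronic energy in the gas phase: the two values count as about the same.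

Next we hold that basis set and change the functional, again on the same structures, and the saddle point stands at a barrier of 28.3 kcal/mol above the reactant at its lowest located minimum, in electronic energy at M06-2X/6-31G(d)//B3LYP-D3(BJ)/def2-SVP in the gas phase. For the two ends of the step, this single point calculation has a reaction energy of 0.0 kcal/mol between the reactant and the product, each at its lowest located minimum, in electronic energy at M06-2X/6-31G(d)//B3LYP-D3(BJ)/def2-SVP in the gas phase. With B3LYP-D3(BJ)/def2-SVP as the reference, M06-2X/6-31G(d)//B3LYP-D3(BJ)/def2-SVP gives a barrier, counted from the reactant at its lowest located minimum, that is 1.8 kcal/mol higher, in electronic energy in the gas phase.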